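Student: If I quote a barrier for this rearrangement, how far does the number depend on the level at which it is evaluated?

Tutor: Let us start from the molecule as drawn, `CC(C)(C)O[C@@H:1]([O:7][CH:5]=[CH2:8])[CH:9]=[CH2:6]`. C1 is the crowded crossroads of the structure in the sense of connectivity: it bears a tert-butoxy group, a hydrogen, the oxygen O7 and the vinyl group made of C9 and C6. O7 in turn carries a second vinyl group, C5 and C8. Follow the chain from one methylene end to the other and you pass C8, C5, O7, C1, C9 and C6. The product is `CC(C)(C)O/[CH:1]=[CH:9]\[CH2:6][CH2:8][CH:5]=[O:7]`. Set the two drawings side by side and the changes can be read off. C8-C6 forms, joining the two methylene ends. O7-C1 breaks. C5-O7 rises to a double bond, which makes the aldehyde, and C1-C9 rises to a double bond, which leaves the tert-butoxy group on an alkene carbon. C8-C5 drops to a single bond, and C9-C6 drops to a single bond. At the saddle point the reacting atoms form a ring of six atoms, in a chair shape.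

The saddle point and the minima on both sides of it were optimised at B3LYP-D3(BJ)/def2-SVP in the gas phase; every other level here is a single point on those geometries. That leaves your question in a sharper form. What does leaving the geometry's own level do to the barrier, and how high does the barrier stand at each level?

Before any energy, the convention: barriers are counted from the reactant at its lowest located minimum; unless something else is named they are given in electronic energy, in the gas phase, at B3LYP-D3(BJ)/def2-SVP.

Now the shifts, taking the levels by name, beginning with the one that keeps the same functional name and has another basis set. For this saddle point, going from B3LYP-D3(BJ)/def2-SVP to B3LYP-D3(BJ)/6-31G(d)//B3LYP-D3(BJ)/def2-SVP, in electronic energy in the gas phase, moves the barrier, counted from the reactant at its lowest located minimum, by 0.7 kcal/mol, which counts as about the same. Next comes the second functional name with its own basis set, where going from B3LYP-D3(BJ)/def2-SVP to PBE0-D3(BJ)/def2-TZVP//B3LYP-D3(BJ)/def2-SVP, in electronic energy in the gas phase, raises the barrier, counted from the reactant at its lowest located minimum, by 2.0 kcal/mol. For the third name in the series, going from B3LYP-D3(BJ)/def2-SVP to ωB97M-V/def2-TZVP//B3LYP-D3(BJ)/def2-SVP, in electronic energy in the gas phase, raises the barrier, counted from the reactant at its lowest located minimum, by 6.6 kcal/mol.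

With the shifts said, the barriers themselves can be set out in the same order of levels: on the geometries optimised at B3LYP-D3(BJ)/def2-SVP, the saddle point's and those of the minima on both sides, the barrier in electronic energy above the reactant at its lowest located minimum in the gas phase comes to 23.5 kcal/mol at B3LYP-D3(BJ)/def2-SVP, 22.8 kcal/mol at B3LYP-D3(BJ)/6-31G(d), 25.4 kcal/mol at PBE0-D3(BJ)/def2-TZVP and 30.0 kcal/mol at ωB97M-V/def2-TZVP.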